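The reactant `C[NH:6][O:2][C:4](N)=O` is an open chain. The nitrogen N6 carries a methyl group and one hydrogen and is bonded to the oxygen O2. That oxygen is bonded in turn to C4, the carbon that also holds an amino group and a doubly bonded oxygen.

What has changed in the product `C[N@@H+:6]([O-:2])[C:4](N)=O`? C4 now sits on N6. The nitrogen has four neighbours and a formal positive charge, and O2, left with N6 as its only neighbour, has a formal negative charge. The nitrogen-oxygen link is drawn on both sides of the arrow. So the carbon moves from one atom of that pair to the other.

Which bonds does that take? N6-C4 forms, and C4-O2 breaks. The three reacting atoms N6, O2 and C4 close a ring of three atoms at the transition state.

How high is the climb for such a shift? A convention comes before the number: barriers are counted from the minimum at the reactant end of the path; unless something else is named they are given in electronic energy, in the gas phase, at ωB97M-V/def2-TZVP//B3LYP-D3(BJ)/def2-SVP. For this reaction the calculation finds a barrier of 41.4 kcal/mol in electronic energy above the minimum at the reactant end of the path at ωB97M-V/def2-TZVP//B3LYP-D3(BJ)/def2-SVP in the gas phase. The product end of the path lies at a reaction energy of 21.2 kcal/mol in electronic energy between the minima at the two ends of the path at ωB97M-V/def2-TZVP//B3LYP-D3(BJ)/def2-SVP in the gas phase.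

What could have been said of the barrier from related reactions alone, before this one was treated? That question needs a class.

The members of the class share this much: N6-C4 forms, and C4-O2 breaks, from one reactant molecule, in the RGD1 data set, computed anew at B3LYP-D3(BJ)/def2-SVP. Nothing else is shared by rule. The numbers of the class are counted over the 32 reactions of this class from the RGD1 data set that we have computed anew, each with a path of our own that joins its two ends.

Where does the class stand in energy? Its anchor is a median barrier of the class of 52.5 kcal/mol in electronic energy above the minimum at the reactant end of the path. Beside it stands a median reaction energy of the class of 21.4 kcal/mol in electronic energy.

What does the card give for the present case when this reaction is taken out of the count? Here the class card's estimate of 52.6 kcal/mol for the barrier in electronic energy above the minimum at the reactant end of the path at ωB97M-V/def2-TZVP//B3LYP-D3(BJ)/def2-SVP in the gas phase, made without this reaction, came out 11.2 kcal/mol too high. How far does such an estimate miss over the class? The count gives a mean absolute error of 7.2 kcal/mol for the card's own estimate of the barrier in electronic energy (the median of the other members), each member left out in turn.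

What remains is the geometry of the saddle point. For the forming bond the card holds a median N6-C4 length of 1.66 Å at the transition states of the class and a 90th-percentile N6-C4 length of 1.98 Å. For the breaking bond it holds a median C4-O2 length of 1.76 Å and a 90th-percentile C4-O2 length of 2.04 Å.

How do the card's lengths carry over to this reaction? For the new bond, the class card's estimate of 1.71 Å for N6-C4 at the transition state, made without this reaction, came out 0.17 Å too long. For the old one, the class card's estimate of 1.80 Å for C4-O2 at the transition state, made without this reaction, came out 0.09 Å too long. The optimised saddle point itself has N6-C4 at 1.54 Å and C4-O2 at 1.71 Å at the transition state.

Which of the two changes has come further there? One definition is needed: by bond order is meant the Wiberg bond order in the IAO basis, at B3LYP-D3(BJ)/def2-SVP. On that scale, at the transition state, N6-C4 is further along than C4-O2. As for its place along the path, the transition state is late.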